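`[cH:4]1[c:1]2[c:10](-[n:7]3[c:6]([CH3:8])cc([n:5]3)C)[c:3](-[c:2]3scc[cH:9]3)[nH]c2ccc1Cl`

I start with the rings. A five-membered pyrazole ring carries two methyl groups and hangs by its N7 on C10 of an indole. That indole is a benzene ring, with one chlorine, fused to a five-membered ring whose nitrogen holds hydrogen. A thiophene ring sits on C3 through its C2. Here is the whole molecule: `[cH:4]1[c:1]2[c:10](-[n:7]3[c:6]([CH3:8])cc([n:5]3)C)[c:3](-[c:2]3scc[cH:9]3)[nH]c2ccc1Cl`. I want numbers for its shape and energy. OrbMol v2 (a neural network potential) supplied both geometries and energies. The single bond N7-C10 joins the pyrazole ring to the indole, and I watch that bond. The step is the passage of two joined aromatic rings through a common plane. Next to the axis, N5 is bare, C6 bears a methyl group, C1 belongs to a fused ring and C3 bears an aryl ring.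

I write down what the drawing leaves open. Which atoms face each other when the rings pass? How far do the ring planes turn? Does the thiophene ring stay still? What does the passage cost? Do the two ends differ in energy?

I take the pairing first. In the flat form C6 lines up with C1, and N5 with C3. At the top of the barrier the angle between the two ring planes comes to 1°; it is about 80° in the starting form and about 80° in the final form. At the top of the barrier the torsion C6-N7-C10-C3 comes to 178°. Now I look at the contacts on each side. Where C6 passes C1, H8···H4 closes to 1.96 Å at the top of the barrier. Where N5 passes C3, the nearest approach is N5···C2 at 2.74 Å. Next come the angle and the bond at the pivot. At the top of the barrier the angle N7-C10-C1 comes to 132°; it is 126° in the starting form and 126° in the final form. N7-C10 goes from 1.41 Å through 1.42 Å at the top of the barrier to 1.41 Å. I note where the numbers come from. The potential mimics ωB97M-V in def2-TZVPD. Then I check the thiophene ring. A turn about C3-C2 comes with the motion.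

Now I turn to the energy. Gas-phase electronic energy is meant, measured from the first minimum. I read a 13.8 kcal/mol barrier for this passage. The path started from one starting conformer. I compare the two ends of the path. The end lies at 0.1 kcal/mol against the start, which counts as level. On paper, the pyrazole ring can also enter the other way round. The passage with C6 facing C3 was not computed.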